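`CC[c:3]1[n:7][n:10][cH:11][n:4][n:8]1.[CH:2]#[CH:5]`

An ethyl group sits on C3 and a lone hydrogen on C11, the two carbons of the azine ring, and each carbon of acetylene, C2 and C5, carries one hydrogen: `CC[c:3]1[n:7][n:10][cH:11][n:4][n:8]1.[CH:2]#[CH:5]>>CC[C@@:3]12[N:7]=[N:10][C@@H:11]([N:4]=[N:8]1)[CH:5]=[CH:2]2`. The step drawn here, read from left to right, is a Diels-Alder reaction of an azine with an alkyne. The azine ring has six atoms, in the order C3, N7, N10, C11, N4, N8, so C3 and C11 stand opposite each other with a pair of bonded nitrogens on either side. Two bonds form, C3-C2 and C11-C5, joining the alkyne carbons to those two ring carbons. C2-C5 drops from a triple to a double bond. In the old ring, C3-N7, C3-N8, N4-C11 and N10-C11 each drop to a single bond, while N7-N10 and N8-N4 each rise to a double bond. New in the product `CC[C@:3]12[CH:2]=[CH:5][C@H:11]([N:4]=[N:8]1)[N:10]=[N:7]2` is a bicyclic frame: C3 and C11 are bridgeheads linked by three bridges of two atoms each, N7 and N10, N8 and N4, C2 and C5. C3 now bears its ethyl group, N7, N8 and C2, and C11 bears its hydrogen, N10, N4 and C5. Both barriers are electronic energies in the gas phase, counted from the separated molecules, on geometries from B3LYP-D3(BJ)/def2-SVP. At B3LYP-D3(BJ)/def2-SVP this step's barrier is 13.6 kcal/mol, at ωB97M-V/def2-TZVP 17.5 kcal/mol: a move by +3.9 kcal/mol. The 182 steps of its class computed alike show +4.5 kcal/mol in the median for that change, eight of ten between +3.6 kcal/mol and +5.9 kcal/mol: this step lies inside that span. Take the barrier at B3LYP-D3(BJ)/def2-SVP of a next step computed alike and add the median of its class; the barrier at ωB97M-V/def2-TZVP should lie within 1.4 kcal/mol of that: eight of ten or more of the steps counted came within the allowance. By themselves this step's two barriers differ by 3.9 kcal/mol; the sum with the median is 18.1 kcal/mol, 0.6 kcal/mol the distance left: within the allowance. The 182 steps counted include this step.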